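The bonds at stake in `C[C@@H:5]1[C:1](c2cccc(C(F)(F)F)c2)=[CH:8][CH2:2][S:6]1(=O)=O>>C/[CH:5]=[C:1](\c1cccc(C(F)(F)F)c1)[CH:8]=[CH2:2].O=[S:6]=O` are C5-S6 and C2-S6, which have to break, and C5-C1, C8-C2 and C1-C8, which change their order; the carbon chain C5, C1, C8, C2 stays connected throughout. As drawn, from left to right, this step is a cheletropic loss of sulfur dioxide from a 3-sulfolene to a diene. The reactant `C[C@@H:5]1[C:1](c2cccc(C(F)(F)F)c2)=[CH:8][CH2:2][S:6]1(=O)=O` is a ring of five atoms, S6, C5, C1, C8 and C2, closed by the two carbon-sulfur bonds that are to go. S6 carries two oxygen atoms, each drawn with a double bond. C5 is a stereocentre of defined configuration and bears a hydrogen and a methyl group beside its bonds to S6 and C1. C1 bears a phenyl ring with a trifluoromethyl group meta to the point of attachment, and it is joined by the ring's one carbon-carbon double bond to C8, which bears a single hydrogen. C2 is a methylene group between C8 and S6. The two carbons flanking S6 thus differ: C5 bears the methyl group, and C2 bears hydrogens alone. In the step, C5-S6 breaks and C2-S6 breaks. C5-C1 rises to a double bond, C8-C2 rises to a double bond, and C1-C8 drops to a single bond. The organic product `[CH2:2]=[CH:8]/[C:1](=[CH:5]/C)c1cccc(C(F)(F)F)c1` is an open-chain diene: C5 now bears its methyl group on the same side of the new double bond as the aryl ring on C1, and C2 is a methylene end. S6 leaves with its two oxygen atoms as `O=S=O`. Barriers from the reactant at its lowest located minimum, in electronic energy, in the gas phase, on geometries optimised at B3LYP-D3(BJ)/def2-SVP. From M06-2X/def2-TZVP to ωB97M-V/def2-TZVP this step's barrier goes from 30.8 kcal/mol to 32.5 kcal/mol: by +1.7 kcal/mol. For that change the class's median is +2.1 kcal/mol over 477 steps computed alike; eight of ten lie between +1.7 kcal/mol and +2.7 kcal/mol; this step lies at the lower edge of that span. For a next step of this class computed alike: add the class's median to the barrier at M06-2X/def2-TZVP and allow for 0.6 kcal/mol: so near the sum came to the barrier at ωB97M-V/def2-TZVP in eight of ten or more of these steps. For this step too the sum came within the allowance: 32.9 kcal/mol, 0.4 kcal/mol from its barrier at ωB97M-V/def2-TZVP.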